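What exactly do people mean by "the barrier" of this step, `C[N:4]=[C:2]=Nc1c(F)c(F)c(F)c(F)c1F.[O:1]=[CH:8][OH:9]>>C[NH:4]/[C:2](=N/c1c(F)c(F)c(F)c(F)c1F)[O:1][CH:8]=[O:9]`?

Start with the bonds. N4-H9 forms, C2-O1 forms and O9-H9 breaks. So H9 leaves O9 and goes to N4, and O1 binds to C2. Around these changes, C8-O9 rises to a double bond, O1-C8 drops to a single bond and N4-C2 drops to a single bond. The step drawn here, read from left to right, is an addition of a carboxylic acid to a carbodiimide over a ring of six, giving the O-acylisourea. Two questions are open. How high is the saddle point of this step? And how does that height depend on what is counted and on how it is computed?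

To answer, we need one convention to begin from: what follows is electronic energy at ωB97M-V/def2-TZVP on geometries from B3LYP-D3(BJ)/def2-SVP in the gas phase, with each barrier counted from the separated molecules, wherever nothing else is named. On that basis, the step has an 8.8 kcal/mol barrier above the separated molecules, in electronic energy at ωB97M-V/def2-TZVP//B3LYP-D3(BJ)/def2-SVP in the gas phase.

Now take the kinds of energy one at a time, always for the same saddle point. With zero-point energy included, the step shows a 7.8 kcal/mol barrier above the separated molecules, in electronic energy with zero-point energy at ωB97M-V/def2-TZVP//B3LYP-D3(BJ)/def2-SVP in the gas phase. The enthalpy of activation is the enthalpy of the saddle point minus the enthalpy of the separated molecules. For this quantity, the calculation arrives at a 7.1 kcal/mol barrier above the separated molecules, in enthalpy at ωB97M-V/def2-TZVP//B3LYP-D3(BJ)/def2-SVP in the gas phase. Going from electronic energy to enthalpy at B3LYP-D3(BJ)/def2-SVP in the gas phase lowers the barrier, counted from the separated molecules, by 1.7 kcal/mol.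

Free energy is the next kind to consider. Its harmonic form yields a 20.3 kcal/mol barrier above the separated molecules, in free energy (harmonic, 1 atm) at ωB97M-V/def2-TZVP//B3LYP-D3(BJ)/def2-SVP in the gas phase. Going from electronic energy to free energy (harmonic, 1 atm) at B3LYP-D3(BJ)/def2-SVP in the gas phase raises the barrier, counted from the separated molecules, by 11.5 kcal/mol. Now give the low modes their separate treatment. This version comes to a 20.8 kcal/mol barrier above the separated molecules, in free energy (low modes after Grimme, 1 atm) at ωB97M-V/def2-TZVP//B3LYP-D3(BJ)/def2-SVP in the gas phase. Going from electronic energy to free energy (low modes after Grimme, 1 atm) at B3LYP-D3(BJ)/def2-SVP in the gas phase raises the barrier, counted from the separated molecules, by 12.0 kcal/mol.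

The standard state is the remaining choice, so change that as well. The harmonic treatment then yields an 18.4 kcal/mol barrier above the separated molecules, in free energy (harmonic, 1 M) at ωB97M-V/def2-TZVP//B3LYP-D3(BJ)/def2-SVP in the gas phase. Going from electronic energy to free energy (harmonic, 1 M) at B3LYP-D3(BJ)/def2-SVP in the gas phase raises the barrier, counted from the separated molecules, by 9.6 kcal/mol. The treatment of the low modes gives an 18.9 kcal/mol barrier above the separated molecules, in free energy (low modes after Grimme, 1 M) at ωB97M-V/def2-TZVP//B3LYP-D3(BJ)/def2-SVP in the gas phase. Going from electronic energy to free energy (low modes after Grimme, 1 M) at B3LYP-D3(BJ)/def2-SVP in the gas phase raises the barrier, counted from the separated molecules, by 10.1 kcal/mol.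

Next, hold the geometries in place and change the method behind the energy. Side by side, the barrier in electronic energy above the separated molecules in the gas phase, always with the saddle point and the minima on both sides as optimised at B3LYP-D3(BJ)/def2-SVP, comes to 3.3 kcal/mol at B3LYP-D3(BJ)/def2-SVP, 8.7 kcal/mol at B3LYP/6-31G(d), 10.8 kcal/mol at ωB97X-D/def2-TZVP and 8.8 kcal/mol at ωB97M-V/def2-TZVP. Two of these values can also be set against the reference directly. With B3LYP-D3(BJ)/def2-SVP as the reference, B3LYP/6-31G(d)//B3LYP-D3(BJ)/def2-SVP gives a barrier, counted from the separated molecules, that is 5.4 kcal/mol higher, in electronic energy in the gas phase. With B3LYP-D3(BJ)/def2-SVP as the reference, ωB97X-D/def2-TZVP//B3LYP-D3(BJ)/def2-SVP gives a barrier, counted from the separated molecules, that is 7.5 kcal/mol higher, in electronic energy in the gas phase.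

Where does the step lead? It ends at `C[NH:4]/[C:2](=N/c1c(F)c(F)c(F)c(F)c1F)[O:1][CH:8]=[O:9]`, in which C2 carries O1 and N4 carries the former H9. The path has a reaction energy that comes to -10.0 kcal/mol between the minima at the two ends of the path, in electronic energy at B3LYP-D3(BJ)/def2-SVP in the gas phase. It also has a reaction energy that comes to -12.0 kcal/mol between the minima at the two ends of the path, in electronic energy at ωB97M-V/def2-TZVP//B3LYP-D3(BJ)/def2-SVP in the gas phase.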